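The bonds that have to be made in `CC(=O)[C:7](C)=[N+:5]=[N-:9].CS(=O)(=O)[C:3]#[N:2]>>CC(=O)[C@@:7]1(C)[N:5]=[N:9][N:2]=[C:3]1S(C)(=O)=O` are C7-C3 and N9-N2, both new on the product side. As drawn, from left to right, this step is a 1,3-dipolar cycloaddition of a diazo compound to a cyano group. No bond between the reacting atoms is gone in the product: C7-N5 drops to a single bond, and C3-N2, a triple bond on the left, stands as a double bond on the right. The left side holds two separate molecules, each neutral overall. The diazo compound carries a methyl group and an acetyl group on C7, which has a double bond to N5; N5 bears a formal positive charge and the terminal N9 a formal negative charge. In the cyano partner, C3 is bonded to N2 and to the sulfur of a methylsulfonyl group, a sulfur that also holds two oxygens. The right side is one molecule with no formal charges, built on a ring of five atoms: C7, N5, N9, N2 and C3. As drawn, N5 and N9 are joined by a double bond. C7 is a stereocentre, drawn with one configuration, bonded to N5, C3, the methyl group and the acetyl group. The methylsulfonyl group stands on C3.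
One set of geometries, optimised at B3LYP-D3(BJ)/def2-SVP, serves both levels; each reaction energy is taken between the separate, relaxed molecules of the two sides; the energies are electronic, in the gas phase. This step's reaction energy is -12.8 kcal/mol at M06-2X/def2-TZVP and -17.6 kcal/mol at ωB97M-V/def2-TZVP; that is a shift of -4.8 kcal/mol. Over 64 counted steps of this class, the shift has a median of -4.5 kcal/mol, eight of ten from -5.3 kcal/mol to -3.9 kcal/mol; this step is not among those counted; it lies inside that span. For a further step in this class, the estimate of the reaction energy at ωB97M-V/def2-TZVP is the value at M06-2X/def2-TZVP less 4.5 kcal/mol, allowing 0.8 kcal/mol, as far as that span reaches from the median; the margin is on the shift between the two levels alone, not on how accurate either level is. On this step: -12.8 kcal/mol less 4.5 kcal/mol gives -17.3 kcal/mol; the calculation at ωB97M-V/def2-TZVP has -17.6 kcal/mol, a gap of 0.3 kcal/mol, inside the margin; if the 4.5 kcal/mol is left out, the gap comes to 4.8 kcal/mol.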